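`[H]/[N:2]=[C:7](N)\[CH:4]=[CH:3]\N`

Four atoms carry all the change in this step: N2, C7, C4 and C3, which at the saddle point form a ring of four reacting atoms. The open chain is `[H]/[N:2]=[C:7](N)\[CH:4]=[CH:3]\N`. In it N2 is the imine nitrogen, doubly bonded to C7 and carrying one hydrogen. C7 also holds an amino group and is joined by a single bond to C4. C4 is doubly bonded to C3, and C3 carries the second amino group. The product is `N[C:7]1=[CH:4][C@H:3](N)[NH:2]1`, a small ring with one nitrogen in it.

Reading one drawing against the other gives the bookkeeping. C3-N2 forms, and this is the bond that shuts the chain into a ring. C7-N2 drops to a single bond. C7-C4 rises to a double bond. C4-C3 drops to a single bond. N2 keeps its hydrogen throughout, and both amino groups stay where they were, one on C7 and one on C3.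

For anyone planning around such a closure, the questions are practical ones. How high is the climb to the saddle point? And how much does that figure move when the same structures are handed to another level of theory?

A word on conventions comes before any energy: the level is B3LYP-D3(BJ)/def2-SVP in the gas phase and the energies are given in electronic energy, unless something else is named; a barrier is counted from the minimum at the reactant end of the path.

The shifts come ahead of the barriers themselves. The dispersion term is the one difference between two of the levels, and at B3LYP-D3(BJ)/def2-SVP, in electronic energy, the D3(BJ) dispersion term moves the barrier, counted from the minimum at the reactant end of the path, by 0.3 kcal/mol, which counts as about the same. Next comes the change of both functional and basis set: going from B3LYP-D3(BJ)/def2-SVP to M06-2X/def2-TZVP//B3LYP-D3(BJ)/def2-SVP, in electronic energy in the gas phase, raises the barrier, counted from the minimum at the reactant end of the path, by 1.6 kcal/mol.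

Now the barriers, level by level: keeping the structures of the saddle point and of the minima on both sides as B3LYP-D3(BJ)/def2-SVP gave them, the barrier in electronic energy above the minimum at the reactant end of the path in the gas phase is 43.9 kcal/mol at B3LYP-D3(BJ)/def2-SVP, 44.2 kcal/mol at B3LYP/def2-SVP and 45.6 kcal/mol at M06-2X/def2-TZVP.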